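I begin with what the forecaster had in hand. It saw the structures. It saw which bonds change, the level and the medium. It saw no number from the calculation. So I lay out the same view, and I take the step as drawn: `CS[C:7](=[S:4])[O:6][C@@H:8](CCc1cccnc1)[CH3:9]>>CS[C:7]([SH:4])=[O:6].c1cncc(CC[CH:8]=[CH2:9])c1`.

The step drawn here, read from left to right, is a Chugaev elimination.

I read the left side atom by atom. C7 carries S4 by a double bond and O6 by a single bond. C7 also carries a sulfur that bears a methyl group. O6 links C7 to C8. C8 carries a two-carbon chain that ends in a pyridine ring. C8 also carries the methyl carbon C9, and H9 is one of the hydrogens on C9.

Now the right side. H9-S4 forms. H9-C9 breaks. C8-O6 breaks. C7-S4 drops to a single bond. O6-C7 rises to a double bond. C9-C8 rises to a double bond. The atoms S4, C7, O6, C8, C9 and H9 make a ring of six atoms at the transition state. I commit to that map and move on to the forecast.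

The forecaster reasoned that a hydrogen on a methyl group would be less activated than a secondary one. It reasoned that no conjugation would help the forming double bond. The forecaster concluded that the barrier should sit toward the upper end of the range for such eliminations.

Next it turned to the lengths. The forecaster expected C8-O6 to be considerably stretched because O6 would already be joining a carbonyl with C7. It expected the transfer of H9 to the large soft sulfur to be advanced but incomplete. H9-S4 should stay longer than the finished bond to sulfur.

Last came the look of the saddle point. The forecaster reasoned that bond breaking would dominate and that the alkene would be only partly formed. The forecaster concluded that the transition state would be central, with both bond changes roughly midway.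

That is the forecast. Now the calculation, and I take the climb first. Energies are given in electronic energy at B3LYP-D3(BJ)/def2-SVP in the gas phase and a barrier is counted from the reactant at its lowest located minimum, unless something else is named. The calculation gives a barrier that comes to 33.7 kcal/mol in electronic energy above the reactant at its lowest located minimum at B3LYP-D3(BJ)/def2-SVP in the gas phase. The blind forecast of 36.0 kcal/mol for the barrier in electronic energy above the reactant at its lowest located minimum at B3LYP-D3(BJ)/def2-SVP in the gas phase came out 2.3 kcal/mol too high.

What about the step as a whole? I note a reaction energy of 18.4 kcal/mol in electronic energy between the separate, relaxed molecules of the two sides at B3LYP-D3(BJ)/def2-SVP in the gas phase.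

I turn to the bonds at the saddle point, and I need a scale for them. Charges are IAO charges and bond orders are Wiberg bond orders in the IAO basis. At the sulfur end, H9-S4 stands at 34% of its change in bond order at the transition state. On the methyl carbon, H9-C9 stands at 39% of its change in bond order. For the carbon-oxygen bond, C8-O6 stands at 71% of its change in bond order. Against the guess that both bond changes would be roughly midway, C8-O6 lies past midway and the transfer of H9 falls short of it. The bond order of H9-C9 at the transition state, 0.59, is larger than that of C8-O6, 0.26. As a set, the three forming and breaking bonds have made 48% of their change in bond order on average at the transition state. I add a synchronicity of 0.76 at the transition state.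

On the position of the saddle point, the blind forecast that the transition state would be central holds: the saddle point is central. The path runs in one stage. At the transition state, C8-O6 is further along than H9-S4. Likewise, C8-O6 is further along than H9-C9 at the transition state. Along the path C8-O6 changes before H9-C9.

What of the other ring bonds? I read a C9-C8 bond order of 1.33 at the transition state, then an O6-C7 bond order of 1.53 and a C7-S4 bond order of 1.28.

The charges are my next check. I set O6 with a charge of -0.31 e at the reactant end of the path beside O6 with a charge of -0.45 e at the transition state. For the sulfur I set S4 with a charge of -0.21 e at the reactant end of the path beside S4 with a charge of -0.21 e at the transition state.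

Now the motion across the top of the climb. The saddle point has a single imaginary frequency of 463i cm-1. I split that mode by bond: H9-S4 makes up 52% of the stretching of the three forming and breaking bonds in the imaginary mode, H9-C9 makes up 32% of the stretching of the three forming and breaking bonds in the imaginary mode, and C8-O6 makes up 16% of the stretching of the three forming and breaking bonds in the imaginary mode.

Lengths remain, and I go bond by bond. The transfer of H9 ends with H9-S4 at 1.36 Å at the product end of the path. The calculation has H9-S4 at 1.82 Å at the transition state. The forecast of 1.62 Å for H9-S4 came out 0.20 Å too short.

The bond that H9 leaves starts with H9-C9 at 1.10 Å at the reactant end of the path. The optimised structure has H9-C9 at 1.24 Å at the transition state.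

One bond is left. The carbon-oxygen bond starts with C8-O6 at 1.46 Å at the reactant end of the path. The computed saddle point has C8-O6 at 2.15 Å at the transition state. The forecast of 2.05 Å for C8-O6 came out 0.10 Å too short, which counts as a hit.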